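On the board we have `CC[C:8](/[CH:2]=[CH:5]/CCC[CH:1]=[CH2:4])=[CH2:3]>>CC[C:8]1=[CH:2][C@@H:5]2CCC[C@@H:1]2[CH2:4][CH2:3]1`, and we read an ethyl group on C8. C8 also bears the methylene end C3, and C2 joins C8 to C5. A chain of three methylene groups runs from C5 to C1, and C1 bears the methylene end C4. As drawn, from left to right, this step is an intramolecular Diels-Alder reaction. The drawing calls for two new bonds: C5-C1 forms and C3-C4 forms. C2-C8 rises to a double bond. Each of C5-C2, C8-C3 and C1-C4 drops to a single bond. The product `CCC1=C[C@@H]2CCC[C@@H]2CC1` holds a five-membered ring fused to a six-membered ring. The saddle point in question has a cis ring fusion.

How high should the climb be? The forecaster judged that neither partner carried an activating polar group. It reasoned that the ethyl group would be a weak donor. The forecaster thought that the tether would bring the reacting ends together. It concluded that no strong electronic push would bring the barrier down. For the overall energy, the forecaster reasoned that trading two pi bonds for two sigma bonds would carry the step downhill. It expected the new ring and the cis fusion to take back some of that.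

Now we fix our convention: the level is ωB97M-V/def2-TZVP//B3LYP-D3(BJ)/def2-SVP in the gas phase, the energies are given in electronic energy and a barrier is counted from the reactant at its lowest located minimum, unless something else is named. The calculation gives a barrier of 27.8 kcal/mol at ωB97M-V/def2-TZVP//B3LYP-D3(BJ)/def2-SVP in the gas phase, in electronic energy, above the reactant at its lowest located minimum. The blind forecast of 25.0 kcal/mol for the barrier in electronic energy above the reactant at its lowest located minimum at ωB97M-V/def2-TZVP//B3LYP-D3(BJ)/def2-SVP in the gas phase lies 2.8 kcal/mol under the calculated value.

Next we leave the structures alone and change the method: keeping the structures of the saddle point and of the minima on both sides as B3LYP-D3(BJ)/def2-SVP gave them, the barrier in electronic energy above the reactant at its lowest located minimum in the gas phase is 22.3 kcal/mol at B3LYP-D3(BJ)/def2-SVP, 25.2 kcal/mol at B3LYP-D3(BJ)/def2-TZVP, 26.2 kcal/mol at M06-2X/6-311+G(d,p), 20.1 kcal/mol at PBE0-D3(BJ)/def2-SVP and 27.8 kcal/mol at ωB97M-V/def2-TZVP. We can also write each change as a shift. Set against B3LYP-D3(BJ)/def2-SVP, B3LYP-D3(BJ)/def2-TZVP//B3LYP-D3(BJ)/def2-SVP raises the barrier, counted from the reactant at its lowest located minimum, by 2.9 kcal/mol; both barriers are in electronic energy in the gas phase. Likewise, set against B3LYP-D3(BJ)/def2-SVP, M06-2X/6-311+G(d,p)//B3LYP-D3(BJ)/def2-SVP raises the barrier, counted from the reactant at its lowest located minimum, by 3.9 kcal/mol; both barriers are in electronic energy in the gas phase. On the third line of our list, set against B3LYP-D3(BJ)/def2-SVP, PBE0-D3(BJ)/def2-SVP//B3LYP-D3(BJ)/def2-SVP lowers the barrier, counted from the reactant at its lowest located minimum, by 2.2 kcal/mol; both barriers are in electronic energy in the gas phase.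

Last, we surround the molecule with a continuum, and we start with acetonitrile: the barrier, counted from the reactant at its lowest located minimum, moves by 0.8 kcal/mol on the way from the gas phase into a conductor-like polarizable continuum model of acetonitrile, at B3LYP-D3(BJ)/def2-SVP, in electronic energy: the two values count as about the same. With the second model of that solvent, the barrier, counted from the reactant at its lowest located minimum, moves by 0.4 kcal/mol on the way from the gas phase into the SMD (solvation model based on density) continuum model of acetonitrile, at B3LYP-D3(BJ)/def2-SVP, in electronic energy: the two values count as about the same. Toluene comes next: the barrier, counted from the reactant at its lowest located minimum, moves by 0.5 kcal/mol on the way from the gas phase into a conductor-like polarizable continuum model of toluene, at B3LYP-D3(BJ)/def2-SVP, in electronic energy: the two values count as about the same. And with its second model, the barrier, counted from the reactant at its lowest located minimum, moves by 0.1 kcal/mol on the way from the gas phase into the SMD (solvation model based on density) continuum model of toluene, at B3LYP-D3(BJ)/def2-SVP, in electronic energy: the two values count as about the same.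

Where does the step lead? It delivers a reaction energy of -38.6 kcal/mol at ωB97M-V/def2-TZVP//B3LYP-D3(BJ)/def2-SVP in the gas phase, in electronic energy, between the reactant and the product, each at its lowest located minimum. The blind forecast of -38.0 kcal/mol for the reaction energy in electronic energy between the reactant and the product, each at its lowest located minimum at ωB97M-V/def2-TZVP//B3LYP-D3(BJ)/def2-SVP in the gas phase lies 0.6 kcal/mol over the calculated value and counts as a hit. The path itself has a reaction energy of -41.5 kcal/mol at ωB97M-V/def2-TZVP//B3LYP-D3(BJ)/def2-SVP in the gas phase, in electronic energy, between the minima at the two ends of the path. It also has a reaction energy of -39.0 kcal/mol at B3LYP-D3(BJ)/def2-SVP in the gas phase, in electronic energy, between the minima at the two ends of the path.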